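Bonds to make and break, read off by label from `C[C:3](=[CH2:9])[CH2:6][S@:4](C)=[N:1]C(=O)c1ccc(F)cc1>>C[C:3]([CH2:9][N:1](C(=O)c1ccc(F)cc1)[S:4]C)=[CH2:6]`: C9-N1 is new on the product side, and C6-S4 is gone.

The step drawn here, read from left to right, is a [2,3] rearrangement of an allyl sulfilimine to an N-allyl sulfenamide.

Left side, the sulfilimine. S4 is the drawn stereocentre, and it carries three partners: a methyl group, the methylene carbon C6, and N1 through a double bond. N1 bears a para-fluorobenzoyl group, attached through the carbonyl carbon. C6 is joined to C3. C3 carries a methyl group and is double-bonded to C9, a methylene end. The three carbons C6, C3 and C9 make up the allyl unit, hooked to S4 through C6 while C9 has no bond to any heteroatom.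

Right side, the sulfenamide. N1 now has three single bonds, to the carbonyl carbon, to S4 and to C9. S4 has two neighbours, N1 and its methyl group, and the drawing gives it no stereo mark. The sulfur-nitrogen bond is drawn double in the reactant and single in the product.

Inside the allyl unit the drawn double bond changes place: C3-C6 rises to a double bond and C9-C3 drops to a single bond. C6 is a methylene end in the product, bonded to C3 alone among the heavy atoms. C9 is bonded to C3 and N1. The allyl unit is attached to N1 through the carbon at the opposite end from the one that held S4.

By reaction energy is meant the difference between the reactant and the product, each at its lowest located minimum; the geometries come from B3LYP-D3(BJ)/def2-SVP and stay the same at both levels; all energies are electronic energies in the gas phase.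

The reaction energy of this step is -22.2 kcal/mol at B3LYP-D3(BJ)/def2-SVP, -13.5 kcal/mol at B3LYP-D3(BJ)/def2-TZVP; that is a shift of +8.7 kcal/mol.

For this class (70 counted steps), the same change of level shifts the reaction energy by +8.7 kcal/mol in the median, by +7.9 kcal/mol to +9.6 kcal/mol in eight of ten; among those counted, this step lies inside that span.

With a further step of this class in hand, its reaction energy at B3LYP-D3(BJ)/def2-SVP plus 8.7 kcal/mol stands for the one at B3LYP-D3(BJ)/def2-TZVP, with a margin of 0.9 kcal/mol (how far that span reaches from its median); the margin tells how well the one level can stand in for the other in this class, not how accurate either is.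

On this step -22.2 kcal/mol plus 8.7 kcal/mol gives -13.5 kcal/mol, which is the value computed at B3LYP-D3(BJ)/def2-TZVP to the tenth; without the median shift the two values lie 8.7 kcal/mol apart.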